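In `N#C[C:6]#[N+:1][O-:3]` the dipole carbon C6 carries a cyano group and is joined to N1, which bears the oxide oxygen O3. In `[CH2:5]=[C:7](Cl)C=O` the alkene carbon C7 carries a chlorine and a formyl group, while C5 is an unsubstituted methylene end. Which bonds must change? C6-C5 forms and O3-C7 forms, so the ring of `N#C[C:6]1=[N:1][O:3][C@:7](Cl)(C=O)[CH2:5]1` closes; C5-C7 drops to a single bond and C6-N1 drops to a double bond. At the saddle point the reacting atoms form a ring of five atoms, and the formyl group is s-cis to the reacting C5-C7 double bond.

How high should the climb be? The forecaster reasoned that the cyano group leaves the dipole poor in electrons. It reasoned that the formyl group and the chlorine do the same to the alkene. Two such partners should pair badly, so the forecaster expected a barrier above that of a simple alkyl-substituted pair. The forecaster thought that the reactivity of the dipole and the open methylene end would keep it moderate. For the reaction energy it expected a strong release, since multiple bonds are traded for two single bonds. The forecaster assumed that the enal's lost conjugation and the quaternary centre would temper this slightly.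

A convention comes before any energy: unless something else is named, an energy here is an electronic energy at ωB97M-V/def2-TZVP on geometries from B3LYP-D3(BJ)/def2-SVP in the gas phase, and a barrier is counted from the separated molecules. For this saddle point the calculation gives an 11.5 kcal/mol barrier in electronic energy above the separated molecules at ωB97M-V/def2-TZVP//B3LYP-D3(BJ)/def2-SVP in the gas phase. On the height of the climb, the blind forecast of 12.0 kcal/mol for the barrier in electronic energy above the separated molecules at ωB97M-V/def2-TZVP//B3LYP-D3(BJ)/def2-SVP in the gas phase came out 0.5 kcal/mol too high, which counts as a hit. The step ends at a -50.8 kcal/mol reaction energy in electronic energy between the separate, relaxed molecules of the two sides at ωB97M-V/def2-TZVP//B3LYP-D3(BJ)/def2-SVP in the gas phase. The blind forecast of -44.0 kcal/mol for the reaction energy in electronic energy between the separate, relaxed molecules of the two sides at ωB97M-V/def2-TZVP//B3LYP-D3(BJ)/def2-SVP in the gas phase came out 6.8 kcal/mol too high.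

What does the kind of energy change? Zero-point energy is the vibrational energy that a molecule keeps even in its lowest state. With it included, the result is an 11.7 kcal/mol barrier in electronic energy with zero-point energy above the separated molecules at ωB97M-V/def2-TZVP//B3LYP-D3(BJ)/def2-SVP in the gas phase. The enthalpy version is an 11.3 kcal/mol barrier in enthalpy above the separated molecules at ωB97M-V/def2-TZVP//B3LYP-D3(BJ)/def2-SVP in the gas phase. For the free energy, going from electronic energy to free energy (harmonic, 1 atm) at B3LYP-D3(BJ)/def2-SVP in the gas phase raises the barrier, counted from the separated molecules, by 11.0 kcal/mol. Changing the treatment of low modes and the standard state leads to a 21.2 kcal/mol barrier in free energy (low modes after Grimme, 1 M) above the separated molecules at ωB97M-V/def2-TZVP//B3LYP-D3(BJ)/def2-SVP in the gas phase.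

What do other levels give on the same geometries? Side by side, the barrier in electronic energy above the separated molecules in the gas phase, always with the saddle point and the minima on both sides as optimised at B3LYP-D3(BJ)/def2-SVP, comes to 7.5 kcal/mol at B3LYP-D3(BJ)/def2-SVP, 6.0 kcal/mol at B3LYP-D3(BJ)/6-31G(d), 10.9 kcal/mol at M06-2X/6-31G(d), 12.2 kcal/mol at ωB97X-D/6-311+G(d,p) and 11.5 kcal/mol at ωB97M-V/def2-TZVP.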